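`CC(C)(C)[C@@H:4]1[CH:2]=[CH:8][CH2:7][N:1]=[N:3]1`

A tert-butyl group sits on C4 of the reactant, next to N3 and C2, and the reaction as drawn is `CC(C)(C)[C@@H:4]1[CH:2]=[CH:8][CH2:7][N:1]=[N:3]1>>CC(C)(C)/[CH:4]=[CH:2]/[CH:8]=[CH2:7].[N:1]#[N:3]`.

As drawn, from left to right, this step is a retro-Diels-Alder loss of dinitrogen from a 3,6-dihydropyridazine to a diene.

What does the starting molecule look like? It holds one six-membered ring, which runs C4, C2, C8, C7, N1, N3 and back to C4. N1 and N3 are joined by a double bond, and C2 and C8 by a second double bond. The other four ring bonds are single.

What does each ring atom bear? C4 bears the tert-butyl group and one hydrogen, and it is the one stereocentre of the molecule. C2 and C8 bear one hydrogen each. C7 is a methylene carbon with two hydrogens and no other group. N1 and N3 bear neither hydrogen nor substituent. Of the two carbons bound to nitrogen, C4 therefore carries the tert-butyl group and C7 carries hydrogens alone.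

Which bonds break? Two do: C4-N3 breaks and C7-N1 breaks. These are the two bonds that tie the nitrogen pair to carbon. No bond forms between atoms that were apart in the reactant.

Which bonds change their order? N1-N3 rises to a triple bond. C4-C2 rises to a double bond, and C8-C7 rises to a double bond. C2-C8 drops to a single bond.

What is new in the products? The ring is gone, and the nitrogen pair stands apart as dinitrogen, `N#N`. The diene `[CH2:7]=[CH:8]/[CH:2]=[CH:4]/C(C)(C)C` is an open chain with a new double bond at each end of C2-C8: C4 now bears the tert-butyl group on an alkene carbon drawn trans to C8, and C7 is a methylene end.

Both barriers count from the reactant at its lowest located minimum, at B3LYP-D3(BJ)/def2-SVP in the gas phase, with geometries and harmonic frequencies of that level; in this class one molecule passes through the saddle point.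

The energy that vibrations keep at absolute zero, the zero-point energy, differs between starting point and saddle point: that difference is added.

A correction of -1.6 kcal/mol leads from 9.0 kcal/mol in electronic energy to 7.4 kcal/mol with zero-point energy.

337 reactions counted for the class: a median correction of -1.8 kcal/mol, four in five between -2.0 kcal/mol and -1.6 kcal/mol.

For a further reaction of the class: its electronic barrier less 1.8 kcal/mol, margin 0.2 kcal/mol: enough in at least four of five counted reactions.

Here: 9.0 kcal/mol less 1.8 kcal/mol leaves 7.2 kcal/mol, against 7.4 kcal/mol computed: 0.2 kcal/mol apart, inside the margin.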